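`N#Cc1cccc([C:2]2=[CH:7][CH2:8]O[CH2:3]2)c1`

H8-H3 has to be made, and H8-C8 and C3-H3 have to be broken, in `N#Cc1cccc([C:2]2=[CH:7][CH2:8]O[CH2:3]2)c1>>N#Cc1cccc(-[c:2]2[cH:7][cH:8]o[cH:3]2)c1.[H][H]`. As drawn, from left to right, this step is a loss of dihydrogen from a five-membered ring (a 1,4-elimination across the ring).

The reactant holds a dihydrofuran ring of five atoms. Going round it, one meets C2, C7, C8, the ring oxygen and C3, and then C2 again. The ring oxygen links C3 and C8, which are both methylene carbons as drawn, and the one double bond of the ring joins C2 and C7. C3 bears H3 and a second hydrogen; C8 bears H8 and a second hydrogen. Each of these two carbons gives up its named hydrogen and keeps the other one, and H3 and H8 leave as dihydrogen.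

The two ends of the ring carry different neighbours. C3 stands next to C2, and C2 bears the substituent of the ring: a benzene ring joined through a single bond, with a cyano group meta to that link. C8 stands next to C7, and C7 bears one hydrogen, on both sides of the reaction. The substituent therefore sits one atom from C3 and two atoms from C8, and the ring oxygen is a direct neighbour of both carbons that give up hydrogen.

The organic product is the furan `N#Cc1cccc(-[c:2]2[cH:7][cH:8]o[cH:3]2)c1`, with the same five ring atoms and the same substituent on C2. In its Kekulé drawing, C8-C7 and C2-C3 each rise to a double bond, and C7-C2 drops to a single bond. The two carbon-oxygen bonds of the ring are drawn single on both sides, and so is the bond from C2 to the benzene ring. The cyano group stands unchanged. Two bonds break, one forms, and three ring bonds change order. All of this is read from the drawn structures, and the path between them belongs to the calculation.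

A bond's progress is the share made of its change in Wiberg bond order from end to end of the path; the energies, electronic, in the gas phase, at B3LYP-D3(BJ)/def2-SVP, count from the minimum at the reactant end of the path. 51.3 kcal/mol up to the saddle point, +12.4 kcal/mol from end to end of the path. The saddle point in numbers: H8-H3 1.05 Å (bond order 0.42), H8-C8 1.52 Å (bond order 0.45) and C3-H3 1.50 Å (bond order 0.47). 48%: so far, on the mean, the three forming and breaking bonds have come at the saddle point; over 128 steps of the class, computed alike, the median is 47%, and the middle eight tenths run from 45% to 55%: this step lies inside that span. Up to a reaction energy of +10.1 kcal/mol, their median, these steps make up the less uphill half, with saddle points at a median of 45%; the other half at 48%: in this class the bonds have come less far at the saddle points of the less uphill steps; this step is of the more uphill half. Beside two other classes computed alike, from the most downhill on, each with its median reaction energy and the median of how far the bonds have come at its saddle points: 166 steps of the kind an intramolecular Diels-Alder reaction: -36.3 kcal/mol, 35%; 32 steps of the kind a cycloreversion of a primary ozonide to a carbonyl oxide and a carbonyl compound: -10.1 kcal/mol, 54%; this step's own class, 128 steps: +10.1 kcal/mol, 47%. On a next step of this step's class allow for 8 points to either side of the class's median: eight of ten or more of its steps lie within that; less far the less uphill that next step is.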